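Look at what sits on and next to the reacting atoms in `C[S@:7](=O)[O:1][CH2:2][C:8](c1ccncc1)=[CH2:4]>>C[S@@:7](=O)([CH2:4][C:8](c1ccncc1)=[CH2:2])=[O:1]`. The step drawn here, read from left to right, is a [2,3] rearrangement of an allyl sulfinate to an allyl sulfone. The reactant `[CH2:4]=[C:8]([CH2:2][O:1][S@:7](C)=O)c1ccncc1` carries a methyl group and a double-bonded oxygen on sulfur S7, and S7 reaches the carbon chain through O1. O1 sits on the methylene carbon C2, and C2 is joined to C8. C8 bears a pyridine ring, attached through the ring carbon opposite the nitrogen, and a double bond to the methylene end C4. On the way to the product `[CH2:2]=[C:8]([CH2:4][S:7](C)(=O)=[O:1])c1ccncc1`, the new bond C4-S7 forms and C2-O1 breaks. C8-C2 rises to a double bond, C4-C8 drops to a single bond, and O1-S7 rises to a double bond. The product's S7 carries two double-bonded oxygens, the methyl group and C4. At the saddle point the reacting atoms S7, O1, C2, C8 and C4 form a ring of five atoms. Barriers are told in electronic energy, at B3LYP-D3(BJ)/def2-SVP; each barrier stands above the reactant at its lowest located minimum; nothing was optimised in a solvent model: the gas-phase geometries are kept, and the energy in such a model is computed on them as they are. In the gas phase this step's barrier is 36.4 kcal/mol; in a conductor-like polarizable continuum model of acetonitrile it is 32.7 kcal/mol; that makes a shift of -3.7 kcal/mol. Among the steps counted for the class, 96 in all, a median shift of -3.2 kcal/mol is found, and a span of -4.4 kcal/mol to -2.5 kcal/mol for eight of ten; this step is one of the counted; it lies within that span. Where a further step of this class comes in, its barrier in the gas phase less 3.2 kcal/mol stands for the one in the conductor-like model of acetonitrile, plus or minus 1.2 kcal/mol, the farthest that the span runs from its median; the margin is on the shift alone, not on how true the continuum model is. Worked through for this step, 36.4 kcal/mol less 3.2 kcal/mol equals 33.2 kcal/mol; the calculation in the conductor-like model of acetonitrile gives 32.7 kcal/mol, and that leaves 0.5 kcal/mol, inside the margin; without the 3.2 kcal/mol of the rule the gap is 3.7 kcal/mol.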